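`COC(=O)c1ccc([C:10]2=[C:1](F)[C:9](=[O:3])[C:5](=[O:4])[O:7]2)cc1`

The forecaster pictured the ring carbon C5 as the centre of the drawing. We write the step on the board: `COC(=O)c1ccc([C:10]2=[C:1](F)[C:9](=[O:3])[C:5](=[O:4])[O:7]2)cc1>>COC(=O)c1ccc([C:10]([C:1](F)=[C:9]=[O:3])=[O:7])cc1.[C-:5]#[O+:4]`. As drawn, from left to right, this step is a loss of carbon monoxide from a furan-2,3-dione to an alpha-oxoketene.

Let us read the drawing slowly. The ring has five atoms: C10, C1, C9, C5 and O7. C5 carries O4 and is joined to O7 and to C9, C9 carries O3, C1 carries the fluorine, and C10 carries the aryl ring with its ester group. Two bonds break, O7-C5 and C5-C9, and the atoms C5 and O4 leave the ring as carbon monoxide. In what stays behind, O7-C10 rises to a double bond, C9-C1 rises to a double bond, and C1-C10 drops to a single bond; in what leaves, C5-O4 rises to a triple bond.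

Now we follow the forecaster, who has only these structures to go on. The forecaster reasoned that forming so stable a diatomic would pull the step along. It thought that losing the repulsion between the adjacent carbonyl groups would help as well. The forecaster judged that the step should be fairly easy on heating. For the two breaking bonds, the forecaster reasoned that C5-C9 would be weak between its two carbonyl carbons. It reasoned that O7-C5 would become easier to break as the ring opened. The forecaster expected an unsymmetric saddle point with O7-C5 stretched considerably further than C5-C9. It pictured the leaving carbon monoxide leaning its lone pair toward C9 while the oxygen swung away. The forecaster judged that the fragments would already resemble carbon monoxide and the open ketene at the saddle point, and it concluded that the saddle point would be late.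

So we turn to the calculation, and we begin with the geometry at the carbon-oxygen bond. The optimised reactant has an O7-C5 distance of 1.39 Å at the reactant end of the path, and the saddle point has an O7-C5 distance of 2.24 Å at the transition state. The forecast of 2.05 Å for O7-C5 is 0.19 Å shorter than the calculated value.

On the board we now mark the carbon-carbon bond. The reactant has a C5-C9 distance of 1.56 Å at the reactant end of the path, and the saddle point has a C5-C9 distance of 2.23 Å at the transition state. The forecast of 1.78 Å for C5-C9 is 0.45 Å shorter than the calculated value.

How high is the climb to this structure? What follows is electronic energy at M06-2X/def2-TZVP on geometries from B3LYP-D3(BJ)/def2-SVP in the gas phase wherever nothing else is named, with each barrier counted from the reactant at its lowest located minimum. Between the two ends of the step the calculation has a 24.9 kcal/mol reaction energy in electronic energy between the separate, relaxed molecules of the two sides at M06-2X/def2-TZVP//B3LYP-D3(BJ)/def2-SVP in the gas phase. A continuum medium can be tried on the same step: going from the gas phase to a conductor-like polarizable continuum model of toluene at B3LYP-D3(BJ)/def2-SVP, in electronic energy, raises the barrier, counted from the reactant at its lowest located minimum, by 1.6 kcal/mol. Next on the board, going from the gas phase to a conductor-like polarizable continuum model of acetonitrile at B3LYP-D3(BJ)/def2-SVP, in electronic energy, raises the barrier, counted from the reactant at its lowest located minimum, by 2.9 kcal/mol. Now we compare the functionals on one fixed set of geometries. With the saddle point and the minima on both sides kept as optimised at B3LYP-D3(BJ)/def2-SVP, the barrier in electronic energy above the reactant at its lowest located minimum in the gas phase comes to 35.9 kcal/mol at B3LYP-D3(BJ)/def2-SVP, 32.0 kcal/mol at B3LYP-D3(BJ)/def2-TZVP, 33.2 kcal/mol at ωB97M-V/def2-TZVP, 40.0 kcal/mol at ωB97X-D/def2-SVP and 35.0 kcal/mol at M06-2X/def2-TZVP. The blind forecast of 28.0 kcal/mol for the barrier in electronic energy above the reactant at its lowest located minimum at M06-2X/def2-TZVP//B3LYP-D3(BJ)/def2-SVP in the gas phase lies 7.0 kcal/mol under the calculated value.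

What remains is the look of the saddle point, and for that we need the bonds themselves. The charges are IAO charges and the bond orders are of Wiberg's kind, in the IAO basis, at B3LYP-D3(BJ)/def2-SVP. The two breaking bonds stand at a bond order of 0.16 for O7-C5 at the transition state and a bond order of 0.25 for C5-C9. Taking each in turn, O7-C5 has covered 85% of the way to its product bond order, and C5-C9 has covered 72% of the way to its product bond order. The two breaking bonds have made 79% of their change in bond order on average. In the leaving fragment we read a bond order of 2.45 for C5-O4. On the carbon that leaves, the charge goes from 0.47 e on C5 at the reactant end of the path to 0.24 e on C5 at the transition state. As for the sequence, along the path O7-C5 changes before C5-C9, and the saddle point has a synchronicity of 0.92 at the transition state. The path runs in one stage. The blind forecast that the transition state would be late holds: the saddle point is late.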